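What sits at the reacting atoms? Read it off the drawing: `C[C:3]([CH3:4])=[CH:8][C-:1](C)[N+:7]#[C:5]c1ccoc1>>C[C:3](=[CH2:4])/[CH:8]=[C:1](C)\[N:7]=[CH:5]\c1ccoc1`. As drawn, from left to right, this step is a [1,6] shift of hydrogen from a methyl group, cis to the dipole on the far carbon of the vinyl group, to the nitrile carbon of a C-vinyl nitrile ylide, giving a 2-azatriene.

Start where the hydrogen leaves. C4 is a methyl carbon on C3, and C3 carries another methyl group as well. C3 is joined by a double bond to C8, a carbon with one hydrogen. C8 is bonded to C1, which bears the formal negative charge and a methyl group. C1 is bonded to N7, which bears the formal positive charge. N7 is triply bonded to C5, and C5 carries a furyl group, attached through a ring carbon that has no bond to the ring oxygen.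

What changes? H4 passes from C4 to C5: H4-C4 breaks and H4-C5 forms. And the carbon chain? C4-C3 rises to a double bond, C3-C8 drops to a single bond, and C8-C1 rises to a double bond. The product has a methylene end at C4. What about the nitrogen? In the product, N7 has a double bond to C5, which bears the former H4 and the furyl group, and the drawing shows no formal charges.

The structures are the gas-phase ones throughout, and a solvent model is laid on them in single-point calculations; the zero of every barrier is the reactant at its lowest located minimum; every barrier here is an electronic energy at B3LYP-D3(BJ)/def2-SVP. In the gas phase this step's barrier is 11.9 kcal/mol; in a conductor-like polarizable continuum model of toluene it is 12.6 kcal/mol, a shift of +0.7 kcal/mol with the change of medium. Across the 166 steps counted in this class, the median shift of the barrier is +0.6 kcal/mol; eight of ten lie between +0.4 kcal/mol and +0.8 kcal/mol; this step is one of the counted; it lies within that span. For a further step that belongs to this class, add 0.6 kcal/mol to the value in the gas phase, and the result estimates that step's barrier in the conductor-like model of toluene; the margin that goes with the estimate is 0.2 kcal/mol, the span's greatest distance from the median; that margin is on the change of medium alone. Worked through for this step, 11.9 kcal/mol plus 0.6 kcal/mol equals 12.5 kcal/mol; in the conductor-like model of toluene the calculation finds 12.6 kcal/mol; the two lie 0.1 kcal/mol apart, inside the margin; with nothing added the gap would be 0.7 kcal/mol.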